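The forecaster could see the drawn structures and the bonds that change, and it could see no number from the calculation. The reaction as drawn is `C1O[C@H]([CH2:2][C@@H:9](c2c3nc(OC)ccc3ncc2)[O:4][C:1](=[O:6])C)CC[C@H]1NCc1ccc2c(NC(=O)CS2)n1>>C1C[C@@H](NCc2nc3c(SCC(N3)=O)cc2)CO[C@@H]1/[CH:2]=[CH:9]/c1c2nc(ccc2ncc1)OC.[OH:6][C:1](=[O:4])C`.

As drawn, the step is a loss of acetic acid from an acetate.

Which atoms take part? In the reactant, C9 carries the fused ring system, C2 and the oxygen O4. O4 is joined to the acetyl carbon C1, which bears O6 as its carbonyl oxygen. C2 bears H2 and a six-membered ring that contains an oxygen. Between the drawn sides, O6-H2 forms, C9-O4 breaks, C2-H2 breaks, C9-C2 and O4-C1 turn into double bonds and C1-O6 drops to a single bond.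

How high should the barrier be? The forecaster reasoned that a benzylic position would normally lower the barrier of a plain acetate because the aryl ring would stabilise a developing charge at C9. It argued that this electron-poor diazanaphthalene ring would give much less of that help than a phenyl ring. The methoxy group on the other ring should help only slightly. Entropy should change little, and the loss of zero-point energy in the moving hydrogen should help slightly. The forecaster concluded with one figure for the barrier.

What should the transition state look like? The forecaster pictured O6 pulling H2 from C2 as C9-O4 broke. C9-O4 should stretch well ahead of the proton transfer, and it should stretch less than with an electron-rich aryl group. The moving hydrogen should stand about equally far from C2 and O6, or slightly nearer O6.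

The neural network potential OrbMol v2 gave the geometries and energies. The potential was fitted to ωB97M-V in def2-TZVPD. A small network trained on related steps at the potential's target DFT level corrected the electronic energies. Energies are gas-phase free energy (298 K and 1 atm, Grimme's treatment of low modes), counted from the minimum at the start of the path.

How high is the climb? The computation finds a barrier that comes to 34.3 kcal/mol. The blind forecast of 43.0 kcal/mol for the barrier came out 8.7 kcal/mol too high. The step as a whole carries a -7.7 kcal/mol reaction energy from start to end of the path, with the products together as one complex. The barrier is that of a single initial conformer.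

Now the geometry. The Wiberg bond orders were taken from GFN2-xTB.

What of the carbon-oxygen bond that opens? The optimised structures set C9-O4 measuring 1.45 Å at the reactant end beside C9-O4 at 2.11 Å in the transition state. The forecast of 2.20 Å for C9-O4 ended up 0.09 Å too long. The same picture holds a C9-O4 bond order of 0.24.

What of the bond that gives up the hydrogen? Here the computed structures set C2-H2 measuring 1.09 Å at the path's start beside C2-H2 at 1.25 Å at the saddle point. The same picture holds a C2-H2 bond order of 0.51.

What of the remaining heavy-atom bonds? The acetate unit shows a C1-O6 bond order of 1.42 and an O4-C1 bond order of 1.47. Between the two carbons stands a C9-C2 bond order of 1.35.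

What of the bond that receives the hydrogen? The computation finds an O6-H2 bond order of 0.28. The acetic acid has an O6-H2 distance of 0.98 Å at the end of the path, and the saddle point shows O6-H2 measuring 1.41 Å at the saddle. The guess of 1.30 Å for O6-H2 was 0.11 Å too short. A hydrogen bond that is not drawn joins the former H2 to a ring nitrogen at the end. The correction enters the electronic energy only, and the thermal terms are the potential's own.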